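`COC[N:7]=[N+:2]=[N-:8].C[C:3](C1CC1)=[CH2:5]`

The bonds to make are N7-C3 and N8-C5, and I read them off `COC[N:7]=[N+:2]=[N-:8].C[C:3](C1CC1)=[CH2:5]>>COC[N:7]1[N:2]=[N:8][CH2:5][C@:3]1(C)C1CC1`. N7 is the azide end that carries the methoxymethyl group. N8 is the terminal nitrogen. C3 carries the methyl group and the cyclopropyl ring, and C5 is the methylene end. So N7 goes to the substituted carbon and N8 goes to the methylene end. C3-C5 drops to a single bond. N7-N2 drops to a single bond. The product ring holds five atoms: N7, N2, N8, C5 and C3. I commit to that reading.

As drawn, from left to right, this step is a 1,3-dipolar cycloaddition of an azide to an alkene.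

I have one saddle point to work with. At it the reacting atoms form a ring of five atoms. It and the minima on both sides were optimised at B3LYP-D3(BJ)/def2-SVP. The levels B3LYP-D3(BJ)/def2-TZVP and PBE0-D3(BJ)/def2-TZVP are single points on those structures. So I have two questions. What does B3LYP-D3(BJ)/def2-TZVP do to this barrier? What does PBE0-D3(BJ)/def2-TZVP do to it?

Energies are given in electronic energy at B3LYP-D3(BJ)/def2-SVP in the gas phase and a barrier is counted from the separated molecules, unless something else is named.

I take the change of basis set now. With B3LYP-D3(BJ)/def2-SVP as the reference, B3LYP-D3(BJ)/def2-TZVP//B3LYP-D3(BJ)/def2-SVP gives a barrier, counted from the separated molecules, that is 4.5 kcal/mol higher, in electronic energy in the gas phase. Then I change the functional as well. With B3LYP-D3(BJ)/def2-SVP as the reference, PBE0-D3(BJ)/def2-TZVP//B3LYP-D3(BJ)/def2-SVP gives a barrier, counted from the separated molecules, that is 3.8 kcal/mol higher, in electronic energy in the gas phase. With both shifts settled, I turn to the barriers themselves, in the same order of levels. Keeping the structures of the saddle point and of the minima on both sides as B3LYP-D3(BJ)/def2-SVP gave them, the barrier in electronic energy above the separated molecules in the gas phase is 13.5 kcal/mol at B3LYP-D3(BJ)/def2-SVP, 18.0 kcal/mol at B3LYP-D3(BJ)/def2-TZVP and 17.3 kcal/mol at PBE0-D3(BJ)/def2-TZVP.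

Now the two ends of the step. What reaction energy belongs to each level? I start with a -30.1 kcal/mol reaction energy between the separate, relaxed molecules of the two sides, in electronic energy at B3LYP-D3(BJ)/def2-SVP in the gas phase. Next comes a -21.8 kcal/mol reaction energy between the separate, relaxed molecules of the two sides, in electronic energy at B3LYP-D3(BJ)/def2-TZVP//B3LYP-D3(BJ)/def2-SVP in the gas phase. I finish with a -31.0 kcal/mol reaction energy between the separate, relaxed molecules of the two sides, in electronic energy at PBE0-D3(BJ)/def2-TZVP//B3LYP-D3(BJ)/def2-SVP in the gas phase.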